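How high is the barrier of the step below, and how many different numbers can its one saddle point carry? The structures come in this form: `CCCS(=O)(=O)[N:7]=[S@@:2](CC)[CH2:8][CH3:9]>>CCCS(=O)(=O)[NH:7][S:2]CC.[CH2:8]=[CH2:9]`. In the reactant, N7 carries a sulfonyl group bearing a propyl chain and is doubly bonded to S2. S2 carries two ethyl groups. One of them stays on sulfur in the product; the other consists of C8, bonded to S2, and C9, which carries H9. Comparing the two sides, H9 moves from C9 to N7: the H9-C9 bond breaks and the H9-N7 bond forms. The C8-S2 bond breaks too, N7-S2 drops to a single bond, and C9-C8 rises to a double bond, which leaves ethene as the second product. The step drawn here, read from left to right, is a syn elimination of a sulfilimine over five centres, the nitrogen taking the beta hydrogen, giving an alkene and a sulfenamide.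

What does it cost to reach the saddle point between these two ends? And how far does that number move with the kind of energy and with the level of theory? Energies are given in electronic energy at ωB97M-V/def2-TZVP//B3LYP-D3(BJ)/def2-SVP in the gas phase and a barrier is counted from the reactant at its lowest located minimum, unless something else is named. For this saddle point the calculation gives a barrier of 36.2 kcal/mol in electronic energy above the reactant at its lowest located minimum at ωB97M-V/def2-TZVP//B3LYP-D3(BJ)/def2-SVP in the gas phase.

Now the kind of energy. Zero-point energy is the vibrational energy that a molecule retains even in its lowest vibrational state. Counting it in leads to a barrier of 32.4 kcal/mol in electronic energy with zero-point energy above the reactant at its lowest located minimum at ωB97M-V/def2-TZVP//B3LYP-D3(BJ)/def2-SVP in the gas phase. The next kind brings a barrier of 32.3 kcal/mol in enthalpy above the reactant at its lowest located minimum at ωB97M-V/def2-TZVP//B3LYP-D3(BJ)/def2-SVP in the gas phase. Free energy comes as a barrier of 32.6 kcal/mol in free energy (harmonic, 1 atm) above the reactant at its lowest located minimum at ωB97M-V/def2-TZVP//B3LYP-D3(BJ)/def2-SVP in the gas phase, and the other standard state comes as a barrier of 32.6 kcal/mol in free energy (harmonic, 1 M) above the reactant at its lowest located minimum at ωB97M-V/def2-TZVP//B3LYP-D3(BJ)/def2-SVP in the gas phase. The Grimme treatment of the low modes yields a barrier of 32.7 kcal/mol in free energy (low modes after Grimme, 1 atm) above the reactant at its lowest located minimum at ωB97M-V/def2-TZVP//B3LYP-D3(BJ)/def2-SVP in the gas phase, and its counterpart for the other standard state is a barrier of 32.7 kcal/mol in free energy (low modes after Grimme, 1 M) above the reactant at its lowest located minimum at ωB97M-V/def2-TZVP//B3LYP-D3(BJ)/def2-SVP in the gas phase. The geometry's own level can be read the same way: at B3LYP-D3(BJ)/def2-SVP in the gas phase, electronic energy with zero-point energy in place of electronic energy lowers the barrier, counted from the reactant at its lowest located minimum, by 3.8 kcal/mol. Likewise, at B3LYP-D3(BJ)/def2-SVP in the gas phase, enthalpy in place of electronic energy lowers the barrier, counted from the reactant at its lowest located minimum, by 3.9 kcal/mol. The last of these comparisons is this one: at B3LYP-D3(BJ)/def2-SVP in the gas phase, free energy (low modes after Grimme, 1 M) in place of electronic energy lowers the barrier, counted from the reactant at its lowest located minimum, by 3.5 kcal/mol.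

What happens when the geometries stay and only the method of the energy changes? Level after level on the same structures (the saddle point and the minima on both sides, from B3LYP-D3(BJ)/def2-SVP), the barrier in electronic energy above the reactant at its lowest located minimum in the gas phase reads 28.3 kcal/mol at B3LYP-D3(BJ)/def2-SVP, 32.2 kcal/mol at PBE0-D3(BJ)/def2-TZVP, 31.3 kcal/mol at ωB97X-D/6-311+G(d,p) and 36.2 kcal/mol at ωB97M-V/def2-TZVP. Taken singly, from B3LYP-D3(BJ)/def2-SVP to PBE0-D3(BJ)/def2-TZVP//B3LYP-D3(BJ)/def2-SVP the barrier, counted from the reactant at its lowest located minimum, rises by 3.9 kcal/mol; both barriers are in electronic energy in the gas phase. Likewise, from B3LYP-D3(BJ)/def2-SVP to ωB97X-D/6-311+G(d,p)//B3LYP-D3(BJ)/def2-SVP the barrier, counted from the reactant at its lowest located minimum, rises by 3.0 kcal/mol; both barriers are in electronic energy in the gas phase.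

Where does the step lead? The step ends with a reaction energy that comes to -5.8 kcal/mol in electronic energy between the minima at the two ends of the path at B3LYP-D3(BJ)/def2-SVP in the gas phase. The same two ends carry a reaction energy that comes to 1.2 kcal/mol in electronic energy between the minima at the two ends of the path at ωB97M-V/def2-TZVP//B3LYP-D3(BJ)/def2-SVP in the gas phase.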